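One group changes, and only one. Take `C[C:6](C=O)=[CH2:5]`, with a formyl group on C6, and swap that group for a nitro group: you now have `C[C:6]([N+](=O)[O-])=[CH2:5]`. Everything else in the pair stays put, including the methyl group on C6, the methylene end C5, and the other molecule, `c1ccc([N+:4](=[CH2:8])[O-:2])cc1`, with its C8, N4 and O2. Here is the step as drawn for the formyl member: `c1ccc([N+:4](=[CH2:8])[O-:2])cc1.C[C:6](C=O)=[CH2:5]>>C[C@:6]1(C=O)[CH2:8][N:4](c2ccccc2)[O:2][CH2:5]1`. What happens to these atoms? C8 bonds to C6 and O2 bonds to C5, so a ring of five atoms closes, running C6, C8, N4, O2, C5. The nitro member is drawn alike, with the labels unchanged: `c1ccc([N+:4](=[CH2:8])[O-:2])cc1.C[C:6]([N+](=O)[O-])=[CH2:5]>>C[C@:6]1([N+](=O)[O-])[CH2:8][N:4](c2ccccc2)[O:2][CH2:5]1`.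

Where, then, does the change sit? On C6, an atom that gains a bond in this step. C6 is the atom at which C8-C6 forms, and C5, one atom along, is the atom at which O2-C5 forms. That leaves three open questions. What does the swap do to the barrier? Which of the two new bonds, if either, answers to it? And what happens to the charge on C6 and on C5?

Take the energy question now. Unless the sentence names something else, read every energy as electronic energy at ωB97M-V/def2-TZVP on geometries from B3LYP-D3(BJ)/def2-SVP in the gas phase and every barrier as measured from the separated molecules. For this pair, going from the formyl member to the nitro member lowers the barrier in electronic energy above the separated molecules at ωB97M-V/def2-TZVP//B3LYP-D3(BJ)/def2-SVP in the gas phase by 3.6 kcal/mol, from 8.4 kcal/mol to 4.8 kcal/mol.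

Now go to each member's transition state. Here you need one convention: the bond orders are of Wiberg's kind, in the IAO basis and the charges are IAO charges, at B3LYP-D3(BJ)/def2-SVP. Where on the path do you stand? The transition state is early in both members.

You asked about C8-C6, the bond at the atom carrying the group, and then O2-C5, the bond at its neighbour. How far has each come in the formyl member, and how far in the nitro member? And what sits on C8 and O2, the two atoms of the other molecule that take up those bonds? The two members are about the same in the share of its change in bond order that C8-C6 has made, the share of its change in bond order that O2-C5 has made, the charge on C8 and the charge on O2, all at the transition state.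

Now look where the group stands. What charge does C6 carry? The charge on C6 at the transition state of the nitro member, 0.00 e, is more positive than that at the transition state of the formyl member, -0.09 e. And C5, the methylene end next door? The charge on C5 at the transition state of the formyl member, -0.15 e, is more positive than that at the transition state of the nitro member, -0.18 e.

Where does the step end, once the ring has closed? The reaction energy in electronic energy between the separate, relaxed molecules of the two sides at ωB97M-V/def2-TZVP//B3LYP-D3(BJ)/def2-SVP in the gas phase for the nitro member, -38.4 kcal/mol, is lower than that for the formyl member, -34.2 kcal/mol.

One last comparison, for you to set beside the barriers you have just met: the barrier in electronic energy above the separated molecules at B3LYP-D3(BJ)/def2-SVP in the gas phase for the formyl member, 2.6 kcal/mol, is higher than that for the nitro member, -1.1 kcal/mol.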